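`CC(=O)N[C@H]1C[C@@H:6]2[CH:4]=[N:3][C@@:8]1(C)[N:2]=[N:5]2`

Which bonds have to go? Two bonds break, C8-N2 and N5-C6, and no new pair of atoms is joined. The reactant `CC(=O)N[C@H]1C[C@@H:6]2[CH:4]=[N:3][C@@:8]1(C)[N:2]=[N:5]2` holds a nitrogen-nitrogen double bond, N2-N5, that bridges C6 and C8 across a six-membered ring. Once C8-N2 and N5-C6 are gone, N2-N5 rises to a triple bond and leaves as `N#N`. What remains is the six-membered ring of `CC(=O)N[C@H]1C[CH:6]=[CH:4][N:3]=[C:8]1C`, and in it three bonds must be rewritten: C8-N3 rises to a double bond, C6-C4 rises to a double bond, and C4-N3 drops to a single bond.

All of that is bookkeeping from the drawings; it says nothing about cost. What has to be known next is where the structures behind the energies come from. The saddle point and the minima on both sides were optimised at B3LYP-D3(BJ)/def2-SVP, and every other level here is a single point on those structures.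

The open questions can now be put. How high is the saddle point at the level of its own optimisation? How large is the reaction energy there? What do the other levels give on the same structures, and by how much does each barrier differ from the first?

Before any number, the terms need pinning down: unless something else is named, an energy here is an electronic energy at B3LYP-D3(BJ)/def2-SVP in the gas phase, and a barrier is counted from the reactant at its lowest located minimum. Where does the saddle point stand? The calculation finds a barrier of 6.8 kcal/mol in electronic energy above the reactant at its lowest located minimum at B3LYP-D3(BJ)/def2-SVP in the gas phase. And the two sides of the step? Between them lies a reaction energy of -31.9 kcal/mol in electronic energy between the separate, relaxed molecules of the two sides at B3LYP-D3(BJ)/def2-SVP in the gas phase.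

What becomes of those two numbers at a different level? The first single point brings a barrier of 9.7 kcal/mol in electronic energy above the reactant at its lowest located minimum at M06-2X/6-31G(d)//B3LYP-D3(BJ)/def2-SVP in the gas phase. For the two sides it brings a reaction energy of -30.6 kcal/mol in electronic energy between the separate, relaxed molecules of the two sides at M06-2X/6-31G(d)//B3LYP-D3(BJ)/def2-SVP in the gas phase. How far is that barrier from the number at the level of the optimisation? In electronic energy in the gas phase, the change from B3LYP-D3(BJ)/def2-SVP to M06-2X/6-31G(d)//B3LYP-D3(BJ)/def2-SVP raises the barrier, counted from the reactant at its lowest located minimum, by 2.9 kcal/mol.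

A further level remains. The second single point brings a barrier of 10.7 kcal/mol in electronic energy above the reactant at its lowest located minimum at ωB97X-D/6-311+G(d,p)//B3LYP-D3(BJ)/def2-SVP in the gas phase. The two sides there stand at a reaction energy of -33.7 kcal/mol in electronic energy between the separate, relaxed molecules of the two sides at ωB97X-D/6-311+G(d,p)//B3LYP-D3(BJ)/def2-SVP in the gas phase. What is the distance from the level of the optimisation this time? In electronic energy in the gas phase, the change from B3LYP-D3(BJ)/def2-SVP to ωB97X-D/6-311+G(d,p)//B3LYP-D3(BJ)/def2-SVP raises the barrier, counted from the reactant at its lowest located minimum, by 3.9 kcal/mol.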